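Question: for the step `C[N@@H+:9]([O-:6])[C:8]#N>>C[NH:9][O:6][C:8]#N`, what is the barrier, and what is to be allowed for on a next step of its class?

O6-C8 has to form and N9-C8 has to break. What changes in this step is this: a carbon-oxygen bond forms and a carbon-nitrogen bond breaks; the class of this step holds steps that start from one molecule, taken from a public data set and computed anew, that share one pattern of such changes with it. For the class it counts which bonds change and which of them share an atom, nothing else in the molecule; no member has more than 10 non-hydrogen atoms.

The reactant is a charge-separated open chain with N9 at its centre. N9 carries four different substituents, namely a methyl group, a hydrogen, O6 and C8, and it bears a positive formal charge. It is drawn as a stereocentre with a defined configuration. O6 is a terminal oxygen bonded to N9 alone, and it bears a negative formal charge. C8 is the carbon of a cyano group, joined to N9 on one side and by a triple bond to the nitrile nitrogen on the other. O6 and C8 are both neighbours of N9, one atom apart. The cyano group changes partner: it leaves N9 and attaches at O6. The product is a neutral molecule with no formal charges, and what is new in it is the O6-C8 bond: O6 now bears C8 as its second neighbour, C8 is bonded to O6 in place of N9, and N9 has three substituents and is drawn without a configuration.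

Electronic energies in the gas phase, barriers from the minimum at the reactant end of the path; both levels on geometries from B3LYP-D3(BJ)/def2-SVP. At B3LYP-D3(BJ)/def2-SVP this step's barrier is 15.9 kcal/mol, at ωB97M-V/def2-TZVP 18.5 kcal/mol: a move by +2.6 kcal/mol. That move has a median of +0.6 kcal/mol in its class (145 steps computed alike) and runs from -2.4 kcal/mol to +2.8 kcal/mol in eight of ten: this step lies inside that span. A median move of +0.6 kcal/mol is less than the scatter around it: the allowance counts for more than the median; for a next step computed alike expect the barrier at ωB97M-V/def2-TZVP within 3.0 kcal/mol of its barrier at B3LYP-D3(BJ)/def2-SVP plus the class's median: it held in eight of ten or more of these steps. Taken as it is, this step's barrier at B3LYP-D3(BJ)/def2-SVP misses the one at ωB97M-V/def2-TZVP by 2.6 kcal/mol; once the median is added the distance is 2.0 kcal/mol (the sum: 16.5 kcal/mol): within the allowance. The 145 steps counted include this step.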